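`N#C[C:1]#[N+:6][O-:5].O=C1C=CC(=O)[CH:4]=[C:3]1Br`

Two bonds have to be made and none has to be broken: a new bond C1-C4 joins carbon to carbon, and a new bond O5-C3 joins oxygen to carbon. In the same step C1-N6 drops to a double bond and C4-C3 drops to a single bond. The whole change is written `N#C[C:1]#[N+:6][O-:5].O=C1C=CC(=O)[CH:4]=[C:3]1Br>>N#C[C:1]1=[N:6][O:5][C@:3]2(Br)C(=O)C=CC(=O)[C@H:4]12`. The atoms C1, N6 and O5 belong to `N#C[C:1]#[N+:6][O-:5]`, an open chain of five heavy atoms. C1 carries a cyano group and is triply bonded to N6. N6 bears a formal positive charge and is singly bonded to O5, which bears a formal negative charge. The atoms C3 and C4 belong to `O=C1C=CC(=O)[CH:4]=[C:3]1Br`, a bromoquinone: a six-membered ring with two ketone carbonyl groups across the ring from each other and two carbon-carbon double bonds. C3 and C4 are the two ends of one of these double bonds. C3 carries the bromine atom and is bonded to one carbonyl carbon, while C4 carries a hydrogen atom and is bonded to the other carbonyl carbon. The remaining ring double bond has a hydrogen atom on each of its carbons and lies outside the reacting atoms, which form a ring of five atoms at the transition state. The product is `N#C[C:1]1=[N:6][O:5][C@:3]2(Br)C(=O)C=CC(=O)[C@H:4]12`. Its new five-membered ring, a dihydroisoxazole made of C1, N6, O5, C3 and C4, is fused to the six-membered ring, and the two rings share C3 and C4. The cyano group stays on C1, outside the new ring. The bromine atom stays on C3, which carries no hydrogen atom in the product. The hydrogen atom stays on C4. Both carbonyl groups and the remaining ring double bond stay in the six-membered ring, and the product carries no formal charges.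

A card of this reaction's class is counted over 54 reactions that we have computed ourselves, each with a path that joins its two ends; each is, as drawn, a 1,3-dipolar cycloaddition of a nitrile oxide to an alkene; all of them pair a nitrile oxide with a doubly activated cyclic alkene; the same holds of this reaction, which is not one of them. At ωB97M-V/def2-TZVP//B3LYP-D3(BJ)/def2-SVP in the gas phase, all energies are electronic; a barrier counts from the separated molecules. On the card the middle eight tenths of the barriers run from 5.1 kcal/mol to 12.6 kcal/mol, around a median of 7.4 kcal/mol: that median is the estimate for this reaction. As an estimate for a member left out, the median of the others has a mean absolute error of 2.3 kcal/mol; for 56% of the members it lies within two kcal/mol. This reaction's calculated barrier is 13.4 kcal/mol. This barrier lies over the upper end of the span in which eight of ten of the card's barriers lie. At 6.0 kcal/mol too low, the estimate's miss is larger than the card's mean error of 2.3 kcal/mol. At the saddle point, C1-C4: between 2.11 Å and 2.24 Å in eight of ten of the card's reactions, 2.16 Å in their median, which is the estimate, 2.12 Å in the calculation, 0.04 Å apart; O5-C3: between 2.20 Å and 2.38 Å in eight of ten of the card's reactions, 2.29 Å in their median, which is the estimate, 2.41 Å in the calculation, 0.12 Å apart. Of the two forming bonds, estimate and calculation have the same one as the longer: O5-C3. By how far its bonds have changed, this is an early transition state.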